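Which bonds have to be made and which broken in `N#Cc1cccc([C@@H:2]2[CH:4]=[CH:9][CH2:1][S@:5](=O)[O:6]2)c1>>N#Cc1cccc(/[CH:2]=[CH:4]/[CH:9]=[CH2:1])c1.O=[S:5]=[O:6]`? C1-S5 and C2-O6 break, and no bond on the right joins two atoms that stood apart on the left. The step drawn here, read from left to right, is a retro-hetero-Diels-Alder loss of sulfur dioxide from a sultine to a diene.

Start on the left side with `N#Cc1cccc([C@@H:2]2[CH:4]=[CH:9][CH2:1][S@:5](=O)[O:6]2)c1`. What is this molecule? It is a six-membered ring, and as you walk round it you meet C2, C4, C9, C1, S5 and O6, with a double bond between C4 and C9. What sits on C2? You find one hydrogen and a phenyl ring with a cyano group at the meta position. C4 and C9 carry one hydrogen each, and C1 is a methylene group bound to S5. S5 carries a further oxygen outside the ring, doubly bound and without a label. As drawn, C2 and S5 are both stereocentres.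

Now look at the right side, where you have two molecules. The first is the diene `[CH2:1]=[CH:9]/[CH:4]=[CH:2]/c1cccc(C#N)c1`, with the aryl group on C2 at one end and C1 as the methylene end. The second is sulfur dioxide, `O=[S:5]=[O:6]`, whose sulfur S5 is bound to O6 and the unlabelled oxygen. What has become of the carbon chain? C1-C9 rises to a double bond, C4-C2 rises to a double bond, and C9-C4 drops to a single bond. In the other molecule, O6-S5 rises to a double bond. The double bond between C2 and C4 is drawn trans, and neither C2 nor S5 is a stereocentre on this side.

The geometries come from B3LYP-D3(BJ)/def2-SVP and stay the same at both levels; electronic energies in the gas phase are used throughout; by reaction energy is meant the difference between the separate, relaxed molecules of the two sides. For this step the calculation gives a reaction energy of 10.6 kcal/mol at B3LYP-D3(BJ)/def2-SVP and of -0.4 kcal/mol at B3LYP-D3(BJ)/def2-TZVP; the shift is -11.0 kcal/mol; the reaction energy's sign turns between the two levels. Over 326 counted steps of this class, the median shift is -10.8 kcal/mol, with eight of ten between -11.6 kcal/mol and -10.1 kcal/mol; this step is among those counted and lies inside that span. Given a further step of the class, the reaction energy at B3LYP-D3(BJ)/def2-TZVP is estimated as the one at B3LYP-D3(BJ)/def2-SVP less 10.8 kcal/mol, give or take 0.8 kcal/mol, as far as that span reaches from the median; what the margin covers is the shift's spread among the counted steps, not the error of either level. For this step the rule yields 10.6 kcal/mol less 10.8 kcal/mol, that is -0.2 kcal/mol; at B3LYP-D3(BJ)/def2-TZVP the calculation gives -0.4 kcal/mol; the difference, 0.2 kcal/mol, is inside the margin. On the same geometries ωB97M-V/def2-TZVP gives this step a reaction energy of +5.6 kcal/mol. Whether the step is uphill or downhill therefore depends on the level.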